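At the reactant end of the path, before any bond has started to change, there are still two separate molecules, and the reaction under discussion is `FC(F)[C:3]#[N+:1][S-:2].O=C/[CH:9]=[CH:6]/c1ccco1>>O=C[C@@H:9]1[C:3](C(F)F)=[N:1][S:2][C@H:6]1c1ccco1`. The step drawn here, read from left to right, is a 1,3-dipolar cycloaddition of a nitrile sulfide to an alkene.

Consider the nitrile sulfide `FC(F)[C:3]#[N+:1][S-:2]` as drawn. It is an open chain of carbon, nitrogen and sulfur. C3 is joined to N1 by a triple bond, and N1 is joined to S2. N1 carries a formal positive charge and S2 a formal negative charge. The substituent at this end of the chain is a difluoromethyl group on C3, a carbon bearing two fluorine atoms and one hydrogen.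

The alkene `O=C/[CH:9]=[CH:6]/c1ccco1` has its double bond between C9 and C6, and each of these two carbons bears one hydrogen. C9 carries a formyl group directly. C6 carries a furan ring, a five-membered ring with one oxygen, attached through the ring carbon next to that oxygen. The formyl group and the furan ring are drawn trans across the double bond.

The product is `O=C[C@@H:9]1[C:3](C(F)F)=[N:1][S:2][C@H:6]1c1ccco1`. Two new bonds appear in it. C3-C9 forms, joining the carbon that bears the difluoromethyl group to the carbon that bears the formyl group. S2-C6 forms, joining the sulfur to the carbon that bears the furan ring. C9-C6 drops to a single bond. C3-N1, triple in the reactant, is drawn as a double bond in the product. The nitrogen-sulfur bond stays in place as a single bond, and the drawn product carries no formal charges. The chain and the alkene have thus closed into a five-membered ring of C9, C3, N1, S2 and C6. The formyl group, the furan ring and the difluoromethyl group remain outside this ring as substituents on C9, C6 and C3, and C9 and C6 are each drawn as stereocentres.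

The drawn ends fix which atoms are joined; where the changes stand along the path at the saddle point is a matter for the calculation. The transition state between these ends has the formyl group's carbonyl turned s-trans to the reacting C9-C6 double bond.

A bond's progress is the share made of its change in Wiberg bond order from end to end of the path; the energies, electronic, in the gas phase, at B3LYP-D3(BJ)/def2-SVP, count from the complex of the two partners. 9.9 kcal/mol up to the saddle point, -27.1 kcal/mol from end to end of the path. The saddle point in numbers: C3-C9 2.14 Å (bond order 0.31) and S2-C6 2.87 Å (bond order 0.23). The 410 steps of its class, computed alike, have a median of 27% for how far the two forming bonds have come at the saddle point, and eight of ten lie between 22% and 32%; here it is 28% on the mean: this step lies inside that span. Of these steps the half with a reaction energy of -33.6 kcal/mol or under has its saddle points at a median of 26%, the other half at 29%: in this class the bonds have come less far at the saddle points of the more downhill steps; this step is of the less downhill half. Beside two other classes computed alike, from the most downhill on, each with its median reaction energy and the median of how far the bonds have come at its saddle points: this step's own class, 410 steps: -33.6 kcal/mol, 27%; 2,117 steps of the kind a Claisen-type [3,3]-sigmatropic rearrangement of an allyl vinyl or allyl aryl ether, sulfide or amine: -16.3 kcal/mol, 44%; 49 steps of the kind a loss of carbon monoxide from a pyrrole-2,3-dione to an imidoylketene: +39.7 kcal/mol, 75%. On a next step of this step's class allow for 5 points to either side of the class's median: eight of ten or more of its steps lie within that; less far the more downhill that next step is. For steps much like this one the more reliable ωB97M-V/def2-TZVP puts the reaction energy about 13 kcal/mol lower than B3LYP-D3(BJ)/def2-SVP does, which would make it about -40 kcal/mol for this step. At ωB97M-V/def2-TZVP the median reaction energy for this step's class would be about -44 kcal/mol in place of -33.6 kcal/mol. At ωB97M-V/def2-TZVP the median reaction energy for the loss of carbon monoxide from a pyrrole-2,3-dione to an imidoylketene would be about +31 kcal/mol in place of +39.7 kcal/mol.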